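In `[CH2:2]=[CH:5][CH:4]=[CH2:8].FC(F)[CH:7]=[O:6]>>FC(F)[C@@H:7]1[CH2:2][CH:5]=[CH:4][CH2:8][O:6]1` two bonds have to be made, C2-C7 and C8-O6. They join the two ends of the diene, C2 and C8, to the carbon and the oxygen of the aldehyde's carbonyl group, and a six-membered ring closes. The drawing rearranges the remaining bonds as well: C2-C5 drops to a single bond, C4-C8 drops to a single bond, C7-O6 drops to a single bond, and C5-C4 rises to a double bond.

The second reaction keeps the aldehyde, `[O:6]=[CH:7]C(F)F`, and changes one group on the diene: `[CH2:8]=[CH:4]/[CH:5]=[CH:2]/Sc1ccccc1` carries a phenylthio group where `[CH2:2]=[CH:5][CH:4]=[CH2:8]` has a hydrogen. Call these the phenylthio member and the hydrogen member. The group stands on C2 itself, an atom that gains a bond, and it is attached through sulfur. C8 lies three bonds along the chain from C2 and carries the same groups in both reactions, as does O6.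

How high is the barrier with each group on C2? What happens at the transition state to the bond that C2 itself makes, and what to the bond that forms at C8?

What follows is electronic energy at ωB97M-V/def2-TZVP on geometries from B3LYP-D3(BJ)/def2-SVP in the gas phase, with each barrier counted from the separated molecules, wherever nothing else is named. In the calculation, going from the hydrogen member to the phenylthio member raises the barrier in electronic energy above the separated molecules at ωB97M-V/def2-TZVP//B3LYP-D3(BJ)/def2-SVP in the gas phase by 3.8 kcal/mol, from 19.5 kcal/mol to 23.3 kcal/mol.

Now the two transition states, one bond at a time. The group stands on C2. The bond to ask about next is C2-C7. In the optimised structures, C2-C7 at the transition state of the hydrogen member, 2.03 Å, is shorter than that bond at the transition state of the phenylthio member, 2.09 Å. Length is one measure and bond order another: the bond orders are of Wiberg's kind, in the IAO basis, at B3LYP-D3(BJ)/def2-SVP. How far has C2-C7 come on the way to the product? Here the share of its change in bond order that C2-C7 has made at the transition state of the hydrogen member, 46%, and that at the transition state of the phenylthio member, 46%, are about the same.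

The other new bond is C8-O6, between the methylene end of the diene and the carbonyl oxygen. As computed, C8-O6 at the transition state of the hydrogen member, 2.10 Å, is longer than that bond at the transition state of the phenylthio member, 1.98 Å. For its progress in bond order, the share of its change in bond order that C8-O6 has made at the transition state of the phenylthio member, 40%, is larger than that at the transition state of the hydrogen member, 32%.

Placing each saddle point on the path as a whole, the transition state of the hydrogen member is early, and the transition state of the phenylthio member is central.

The step ends in the six-membered ring, with the phenylthio group on C2 in `FC(F)[C@H]1OCC=C[C@H]1Sc1ccccc1`. For the two products, the reaction energy in electronic energy between the separate, relaxed molecules of the two sides at ωB97M-V/def2-TZVP//B3LYP-D3(BJ)/def2-SVP in the gas phase for the phenylthio member, -30.2 kcal/mol, is higher than that for the hydrogen member, -33.9 kcal/mol.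

Does the C8-O6 distance at the transition state go along with the barrier in this pair?

In this pair the lower barrier in electronic energy above the separated molecules at ωB97M-V/def2-TZVP//B3LYP-D3(BJ)/def2-SVP in the gas phase goes with the longer C8-O6 distance at the transition state.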